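`COC(OC)/[C:9](=[CH:5]/[CH:1]=[CH2:8])[CH:6]=[CH2:4]>>COC(OC)[C:9]1=[CH:6][CH2:4][CH2:8][CH:1]=[CH:5]1`

`N#Cc1cccc(/[C:9](=[CH:5]/[CH:1]=[CH2:8])[CH:6]=[CH2:4])c1>>N#Cc1cccc([C:9]2=[CH:6][CH2:4][CH2:8][CH:1]=[CH:5]2)c1`

The two reactions shown share their class: either one, taken from left to right as drawn, is a 6 pi electrocyclic ring closure.

One group differs between these two structures: the dimethoxymethyl member carries a dimethoxymethyl group on C9, and the 3-cyanophenyl member carries a 3-cyanophenyl group on that same atom. On the left-hand side of each reaction stands an open triene, the six-carbon chain C8, C1, C5, C9, C6, C4, with double bonds at C8-C1, C5-C9 and C6-C4. C8 and C4 are its two methylene ends. On the right-hand side of each reaction stands a six-membered carbon ring bearing the group. The right-hand side has a new bond, as C8-C4 forms and closes the ring. C8-C1 drops to a single bond, C5-C9 drops to a single bond, and C6-C4 drops to a single bond. C1-C5 rises to a double bond, and C9-C6 rises to a double bond. On both sides the group stands directly on C9, an atom at which C5-C9 and C9-C6 change. C6 lies between C9 and C4; C5 and C1 lie between C9 and C8. In the dimethoxymethyl member, the atom joined to C9 is a carbon bearing two methoxy groups and a hydrogen. In the 3-cyanophenyl member, that atom is a carbon of the phenyl ring, and the cyano group stands further off, at the meta position of that ring.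

Which member has the lower, that is the more negative, reaction energy is said only for differences above 1.0 kcal/mol; structures are not part of the comparison: reactants and products are those optimised at B3LYP-D3(BJ)/def2-SVP for both levels; the four reaction energies are electronic energies, computed for the gas phase; either member's reaction energy is a difference between the reactant and the product, each at its lowest located minimum: right-hand side less left-hand side.

For the reaction energy at M06-2X/def2-TZVP the calculation returns -21.4 kcal/mol for the dimethoxymethyl member and -19.4 kcal/mol for the 3-cyanophenyl member: the dimethoxymethyl member is lower in reaction energy by 2.0 kcal/mol.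

At ωB97M-V/def2-TZVP, -22.9 kcal/mol is computed as the reaction energy of the dimethoxymethyl member, -21.0 kcal/mol as that of the 3-cyanophenyl member; the dimethoxymethyl member's reaction energy is the lower of the two, by 1.9 kcal/mol.

Run the 3-cyanophenyl member's reaction forwards and the dimethoxymethyl member's backwards, on paper: the energy of that exchange is the 3-cyanophenyl member's reaction energy less the dimethoxymethyl member's.

The step from M06-2X/def2-TZVP to ωB97M-V/def2-TZVP changes the reaction energy of the dimethoxymethyl member by -1.5 kcal/mol and that of the 3-cyanophenyl member by -1.6 kcal/mol: the difference goes from +2.0 kcal/mol to +1.9 kcal/mol, a change of 0.1 kcal/mol.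

From 88 reactions of this class 108 pairs were formed and counted: this change of level shifts a reaction energy by 1.6 kcal/mol and the difference within a pair by 0.3 kcal/mol, median sizes; in eight pairs out of ten the difference changes by at most 0.5 kcal/mol; 57 pairs can be ranked at M06-2X/def2-TZVP, and at ωB97M-V/def2-TZVP the ranking is unchanged in 46, reversed in none and lost, as too close, in 11; this pair is part of that count.

If a further pair from the class is to be judged, carry the difference at M06-2X/def2-TZVP over unchanged; eight times out of ten the difference at ωB97M-V/def2-TZVP lies within 0.5 kcal/mol of that; the ranking is kept in 46 of 57 ranked pairs; single reaction energies are shifted at least twice as much, 1.6 kcal/mol against 0.3 kcal/mol in the median; agreement between the two settings is counted; the accuracy of either level is a separate matter.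

Held against that rule, this pair's difference changes by 0.1 kcal/mol, within the rule's 0.5 kcal/mol; the dimethoxymethyl member stays the lower member, at M06-2X/def2-TZVP and at ωB97M-V/def2-TZVP.

How often such an estimate holds was counted on some computed cases of the class; for further cases it may hold less often.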